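What has to be known at the start is what stands where, and the drawing settles that: `COC(=O)[C:4](C)=[N+:9]=[N-:5].C[C:7]#[C:1]c1ncco1>>COC(=O)[C@@:4]1(C)[N:9]=[N:5][C:1](c2ncco2)=[C:7]1C`. C4 carries a methyl group and the ester group, and it is bonded to N9, which bears the formal positive charge. N5, at the end of the chain, bears the formal negative charge. Across the triple bond, C7 carries a methyl group and C1 carries the oxazole ring.

As drawn, from left to right, this step is a 1,3-dipolar cycloaddition of a diazo compound to an alkyne.

Two bonds form, C4-C7 and N5-C1, and C4, N9, N5, C1 and C7 end up as the atoms of one new ring. C4-N9 drops to a single bond. The product has a double bond drawn between C7 and C1 and another between N9 and N5.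

The structures leave the energies open. How high is the saddle point between these two ends? Is there one answer to that, or does the answer depend on how the energy is evaluated? And where does the path finish?

A barrier means nothing to a sceptic until its terms are named: unless something else is named, barriers are counted from the complex of the two partners and given in electronic energy, in the gas phase, at ωB97M-V/def2-TZVP//B3LYP-D3(BJ)/def2-SVP. On those terms, the calculation arrives at a 25.8 kcal/mol barrier at ωB97M-V/def2-TZVP//B3LYP-D3(BJ)/def2-SVP in the gas phase, in electronic energy, above the complex of the two partners.

Does that number survive a change of method? The test keeps the structures and changes only the way their energies are evaluated. The barrier in electronic energy above the complex of the two partners in the gas phase, always with the saddle point and the minima on both sides as optimised at B3LYP-D3(BJ)/def2-SVP, comes to 25.1 kcal/mol at B3LYP-D3(BJ)/def2-SVP, 23.7 kcal/mol at B3LYP/6-31G(d), 23.3 kcal/mol at PBE0-D3(BJ)/def2-TZVP, 27.1 kcal/mol at ωB97X-D/def2-SVP and 25.8 kcal/mol at ωB97M-V/def2-TZVP.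

How big is each shift, and in which direction, against the method that produced the geometries? Taking the comparisons one at a time, in electronic energy in the gas phase, the change from B3LYP-D3(BJ)/def2-SVP to B3LYP/6-31G(d)//B3LYP-D3(BJ)/def2-SVP lowers the barrier, counted from the complex of the two partners, by 1.4 kcal/mol. Next, in electronic energy in the gas phase, the change from B3LYP-D3(BJ)/def2-SVP to PBE0-D3(BJ)/def2-TZVP//B3LYP-D3(BJ)/def2-SVP lowers the barrier, counted from the complex of the two partners, by 1.8 kcal/mol. Then, in electronic energy in the gas phase, the change from B3LYP-D3(BJ)/def2-SVP to ωB97X-D/def2-SVP//B3LYP-D3(BJ)/def2-SVP raises the barrier, counted from the complex of the two partners, by 2.0 kcal/mol.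

That leaves the far end of the path, the ring itself.

The step has a reaction energy of -36.7 kcal/mol at B3LYP-D3(BJ)/def2-SVP in the gas phase, in electronic energy, between the minima at the two ends of the path.

The path shows a reaction energy of -43.1 kcal/mol at ωB97M-V/def2-TZVP//B3LYP-D3(BJ)/def2-SVP in the gas phase, in electronic energy, between the minima at the two ends of the path.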